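The forecaster saw the two structures and the bonds that change, and it could see no number of the calculation, neither an energy nor a distance. The reaction as drawn is `COC[N:7]=[N+:6]=[N-:4].CCC[C:3](C)=[CH2:1]>>CCC[C@@:3]1(C)[N:7](COC)[N:6]=[N:4][CH2:1]1`. As drawn, from left to right, this step is a 1,3-dipolar cycloaddition of an azide to an alkene. Partner A is `COC[N:7]=[N+:6]=[N-:4]`, which bears N4, N6 and N7, and partner B is `[CH2:1]=[C:3](C)CCC`, which bears C1 and C3. In partner A, N7 carries the methoxymethyl group, N6 stands in the middle of the chain and N4 is its free end. In partner B, C1 is a methylene end and C3 carries a methyl group and a propyl chain. As drawn, N7-C3 and N4-C1 form, and the product holds a five-membered ring of N7, N6, N4, C1 and C3. In the same step, C3-C1 and N7-N6 each drop to a single bond.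

The forecaster reasoned that the two alkyl groups on C3 would raise the barrier somewhat. It also reasoned that this alkene would react sluggishly with the azide. The forecaster thought that the bond to the unsubstituted carbon C1 would be the easier one to make. It expected the shorter distance in N4-C1 and the longer one in N7-C3. The forecaster assumed that the reaction would be exothermic but not strongly so. It pictured partial bonds that would leave the double-bond character of the alkene and the azide largely intact. It concluded that the transition state would be central.

The optimised saddle point has a single imaginary frequency of 360i cm-1, and the path has a single stage. Its geometry carries an N4-C1 distance of 2.13 Å at the transition state; the forecast of 2.15 Å for N4-C1 is 0.02 Å longer than the calculated value and counts as a hit. The partner distance in the new ring comes to an N7-C3 distance of 2.23 Å. The forecast of 2.35 Å for N7-C3 is 0.12 Å longer than the calculated value and counts as a hit. The ring of the product carries an N7-C3 distance of 1.48 Å at the product end of the path and an N4-C1 distance of 1.48 Å. Of the stretching of the two forming bonds in the imaginary mode, N4-C1 makes up 65%.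

How far have the bonds come at the saddle point? The charges are IAO charges and the bond orders are of Wiberg's kind, in the IAO basis, at B3LYP-D3(BJ)/def2-SVP. On that scale the structure has N4-C1 with a bond order of 0.37 at the transition state and N7-C3 with a bond order of 0.27. The bonds inherited from the reactants stand at N7-N6 with a bond order of 1.42, C3-C1 with a bond order of 1.53 and N6-N4 with a bond order of 2.07. N4-C1 stands at 37% of its change in bond order, and N7-C3 stands at 29% of its change in bond order. The two forming bonds have made 33% of their change in bond order on average. As for the position of the transition state along the path, the blind forecast that the transition state would be central does not hold: this is an early transition state.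

Charge passes between the two molecules at this point: partner B has given up 0.11 e of charge at the transition state, and partner A has taken up 0.11 e of charge at the transition state. On the nitrogen end of one forming bond, the calculation sets -0.31 e on N7 at the reactant end of the path beside -0.25 e on N7 at the transition state. Its carbon end has 0.04 e on C3 at the reactant end of the path beside 0.09 e on C3 at the transition state.

Energies come next. What follows is electronic energy at ωB97M-V/def2-TZVP on geometries from B3LYP-D3(BJ)/def2-SVP in the gas phase, with each barrier counted from the separated molecules, wherever nothing else is named. Bending both molecules into the saddle-point shape has its price, and the electronic distortion energy of partner A at B3LYP-D3(BJ)/def2-SVP in the gas phase, 23.1 kcal/mol, is larger than that of partner B, 7.8 kcal/mol. Against this stands an electronic interaction energy of -17.4 kcal/mol between the two distorted partners at the transition state at B3LYP-D3(BJ)/def2-SVP in the gas phase. The whole step comes with a -32.4 kcal/mol reaction energy between the separate, relaxed molecules of the two sides, in electronic energy at ωB97M-V/def2-TZVP//B3LYP-D3(BJ)/def2-SVP in the gas phase. At this level, the reaction is more exothermic than the forecaster assumed. For the height of the step, with the saddle point and the minima on both sides kept as optimised at B3LYP-D3(BJ)/def2-SVP, the barrier in electronic energy above the separated molecules in the gas phase comes to 13.6 kcal/mol at B3LYP-D3(BJ)/def2-SVP, 18.0 kcal/mol at M06-2X/6-31G(d), 23.5 kcal/mol at M06-2X/def2-TZVP, 17.9 kcal/mol at ωB97X-D/def2-SVP and 20.6 kcal/mol at ωB97M-V/def2-TZVP. The blind forecast of 24.0 kcal/mol for the barrier in electronic energy above the separated molecules at ωB97M-V/def2-TZVP//B3LYP-D3(BJ)/def2-SVP in the gas phase lies 3.4 kcal/mol over the calculated value.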